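Given the step `O=[S:5]1(=O)[CH2:9][CH:6]=[C:8](Cl)[C@H:1]1c1ccccc1>>O=[S:5]=O.Cl/[C:8]([CH:6]=[CH2:9])=[CH:1]/c1ccccc1`, how high is the barrier, how long are the two bonds to sulfur at the transition state, and where along the path does that transition state stand?

What the forecaster could see were the structures, the bonds that change, the level of theory and the medium; what it could not see was any number of the calculation. The step drawn here, read from left to right, is a cheletropic loss of sulfur dioxide from a 3-sulfolene to a diene. The drawn ring has five atoms: S5, C1, C8, C6 and C9. S5 carries two oxygens, C1 carries the phenyl group, C8 carries the chlorine, and C9 is a methylene. Both C9-S5 and C1-S5 break, and S5 leaves with its oxygens as sulfur dioxide. C8-C1 rises to a double bond, C9-C6 rises to a double bond, and C6-C8 drops to a single bond.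

The forecaster pictured the transition state as reached purely by stretching the two bonds to sulfur. It reasoned that C1 would delocalize its developing p character into the phenyl ring, so the forecaster expected a strong stretch of C1-S5. The forecaster expected C9-S5 to stretch less at a plain methylene end. The forecaster reasoned that the chlorine on C8 would have a small effect on the barrier, since it would sit on neither breaking bond. It expected phenyl conjugation with the C8-C1 double bond to add driving force and to lower the barrier somewhat. The forecaster concluded that the transition state would be central, since the bonds to sulfur should be much elongated while the diene should still be far from planar and sulfur dioxide should still be bent toward the carbons.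

The optimised structure of the saddle point comes with a single imaginary frequency of 314i cm-1, and the path has a single stage. Take the methylene end at C9. The path sets out from a C9-S5 distance of 1.84 Å at the reactant end of the path and arrives at a C9-S5 distance of 2.30 Å at the transition state. The forecast of 2.28 Å for C9-S5 was 0.02 Å too short, which counts as a hit. Now the end at C1, which bears the phenyl group. Here the reactant side has a C1-S5 distance of 1.89 Å at the reactant end of the path, and the saddle point has a C1-S5 distance of 2.41 Å at the transition state. The forecast of 2.50 Å for C1-S5 was 0.09 Å too long, which counts as a hit. C1-S5 at the transition state, 2.41 Å, is longer than C9-S5, 2.30 Å. Of the stretching of the two breaking bonds in the imaginary mode, C9-S5 makes up 62%.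

Turning to the energy profile, energies are given in electronic energy with zero-point energy at ωB97M-V/def2-TZVP//B3LYP-D3(BJ)/def2-SVP in the gas phase, unless something else is named, and a barrier is counted from the reactant at its lowest located minimum. For the two sides of the step the calculation has a reaction energy in electronic energy with zero-point energy between the separate, relaxed molecules of the two sides at ωB97M-V/def2-TZVP//B3LYP-D3(BJ)/def2-SVP in the gas phase that comes to 11.9 kcal/mol. Getting to the saddle point costs a barrier of 32.6 kcal/mol in electronic energy with zero-point energy above the reactant at its lowest located minimum at ωB97M-V/def2-TZVP//B3LYP-D3(BJ)/def2-SVP in the gas phase. The blind forecast of 30.0 kcal/mol for the barrier in electronic energy with zero-point energy above the reactant at its lowest located minimum at ωB97M-V/def2-TZVP//B3LYP-D3(BJ)/def2-SVP in the gas phase was 2.6 kcal/mol too low.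

For the look of the transition state, bond orders are Wiberg bond orders in the IAO basis and charges are IAO charges, at B3LYP-D3(BJ)/def2-SVP. The two breaking bonds show a C9-S5 bond order of 0.35 at the transition state and a C1-S5 bond order of 0.28. The carbon frame shows a C9-C6 bond order of 1.37, a C8-C1 bond order of 1.31 and a C6-C8 bond order of 1.48. C9-S5 has covered 53% of the way to its product bond order, and C1-S5 has covered 62% of the way to its product bond order. The two breaking bonds have made 57% of their change in bond order on average. The step runs with a synchronicity of 0.93 at the transition state. On the sulfur atom, the reactant side has S5 with a charge of 1.89 e at the reactant end of the path, and the saddle point has S5 with a charge of 1.50 e at the transition state. The methylene carbon pairs C9 with a charge of -0.44 e at the reactant end of the path with C9 with a charge of -0.32 e at the transition state. The carbon bearing the phenyl group pairs C1 with a charge of -0.29 e at the reactant end of the path with C1 with a charge of -0.18 e at the transition state. As to where the saddle point stands along the path, the blind forecast that the transition state would be central holds: the transition state is central.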